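A student asks: this diene and this nitro compound can join in four ways, so how high is each barrier, and what goes with it?

Let us begin with the structures as drawn. The diene is `COC/[CH:6]=[CH:7]/[CH:5]=[CH2:9]`. Its end carbon C6 carries a methoxymethyl group, its other end carbon C9 is a bare methylene end, and C7 and C5 lie between them. The partner is `C/[CH:2]=[CH:8]/[N+](=O)[O-]`. There C2 bears a methyl group, C8 bears the nitro group, and a double bond joins the two.

Each end of the diene must bond to one carbon of the partner, and that allows two pairings. The ortho pairing joins C9 to C2 and C6 to C8: `COC/[CH:6]=[CH:7]/[CH:5]=[CH2:9].C/[CH:2]=[CH:8]/[N+](=O)[O-]>>COC[C@H:6]1[CH:7]=[CH:5][CH2:9][C@H:2](C)[C@H:8]1[N+](=O)[O-]`. The meta pairing joins C9 to C8 and C6 to C2: `COC/[CH:6]=[CH:7]/[CH:5]=[CH2:9].C/[CH:2]=[CH:8]/[N+](=O)[O-]>>COC[C@H:6]1[CH:7]=[CH:5][CH2:9][C@@H:8]([N+](=O)[O-])[C@@H:2]1C`. In both pairings two bonds form, and each drawn product has a ring of six atoms. C5-C7 rises to a double bond, C9-C5 drops to a single bond, C7-C6 drops to a single bond and C2-C8 drops to a single bond. Each pairing comes in two forms, endo and exo, named with the nitro group as the reference group. That gives four paths from one pair of starting molecules: endo ortho, endo meta, exo ortho and exo meta.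

What could be said from the structures alone? The forecaster reasoned that the nitro group would pull electron density from the double bond and leave C2 the carbon most ready to accept the diene's electrons. The forecaster reasoned that the methoxymethyl group would be a weak donor and would make C9 the most nucleophilic site. The forecaster expected that joining C9 to C2 would be the best match, and it expected that both ortho paths would lie below both meta paths. The forecaster thought that attraction between the nitro group and the diene would stabilise the endo form. The forecaster expected that endo would lie below exo in each pairing. It expected that the gap between the pairings would exceed the gap between endo and exo.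

For the energies, energies are given in electronic energy at ωB97M-V/def2-TZVP//B3LYP-D3(BJ)/def2-SVP in the gas phase and a barrier is counted from the separated molecules, unless something else is named. The blind forecast that the barriers would rise in the order the endo ortho path, the exo ortho path, the endo meta path and the exo meta path does not hold: in rising order of the barrier in electronic energy above the separated molecules at ωB97M-V/def2-TZVP//B3LYP-D3(BJ)/def2-SVP in the gas phase: the exo ortho path, 14.3 kcal/mol, and the endo ortho path, 14.4 kcal/mol, about the same; the exo meta path, 16.0 kcal/mol; the endo meta path, 18.1 kcal/mol.

Look first at the two ortho paths. The barrier in electronic energy above the separated molecules at ωB97M-V/def2-TZVP//B3LYP-D3(BJ)/def2-SVP in the gas phase of the endo ortho path and that of the exo ortho path lie 0.1 kcal/mol apart, which counts as about the same. The exo ortho path and the endo ortho path lie too close to name a winner. Now keep the exo form and switch the pairing: the barrier in electronic energy above the separated molecules at ωB97M-V/def2-TZVP//B3LYP-D3(BJ)/def2-SVP in the gas phase of the exo ortho path lies 1.7 kcal/mol below that of the exo meta path. The four paths show a range of 3.8 kcal/mol between the lowest and the highest value of the barrier in electronic energy above the separated molecules at ωB97M-V/def2-TZVP//B3LYP-D3(BJ)/def2-SVP in the gas phase in the series.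

Next come the bonds and charges: by bond order is meant the Wiberg bond order in the IAO basis, by charge the IAO charge, at B3LYP-D3(BJ)/def2-SVP. How far have the two new bonds come at each transition state? The transition state is early in all four paths. Take the ortho pairing, endo form. C9-C2 stands at 41% of its change in bond order at the transition state of the endo ortho path, and C6-C8 stands at 24% of its change in bond order. The exo form of that pairing has the same two new bonds. C9-C2 stands at 43% of its change in bond order at the transition state of the exo ortho path, and C6-C8 stands at 24% of its change in bond order. At the transition state of the exo ortho path, C6-C8 is less advanced than C9-C2. The meta pairing has C9-C8 and C6-C2 as its new bonds. C9-C8 stands at 30% of its change in bond order at the transition state of the endo meta path, and C6-C2 stands at 38% of its change in bond order. C9-C8 stands at 30% of its change in bond order at the transition state of the exo meta path, and C6-C2 stands at 41% of its change in bond order.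

Past the transition states lie the four products, and the reaction energies come next. In rising order of the reaction energy in electronic energy between the separate, relaxed molecules of the two sides at ωB97M-V/def2-TZVP//B3LYP-D3(BJ)/def2-SVP in the gas phase: the exo ortho path, -49.0 kcal/mol, and the exo meta path, -48.9 kcal/mol, about the same; the endo ortho path, -47.7 kcal/mol, and the endo meta path, -47.3 kcal/mol, about the same.

Now return to C6, the carbon that carries the methoxymethyl group. In rising order of the charge on C6 at the transition state: the endo meta path, -0.12 e, and the exo meta path, -0.11 e, about the same; the endo ortho path, -0.08 e, and the exo ortho path, -0.08 e, about the same. Does the charge on C6 at the transition state go along with the barrier here?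

Among the four paths, in every pair that differs in both, the lower barrier in electronic energy above the separated molecules at ωB97M-V/def2-TZVP//B3LYP-D3(BJ)/def2-SVP in the gas phase goes with the less negative charge on C6 at the transition state; in one further pair the barrier differs though that charge does not.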